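The question asks which bonds change in `CC(=O)[N-:9]/[N+:3](C)=[N:2]/C.c1cncc([C:5]#[CH:1])c1>>CC(=O)[N:9]1[N:3](C)[N:2](C)[CH:1]=[C:5]1c1cccnc1` and how high the barrier of this step comes out.

The structures settle the part on the bonds. One partner, `C/[N:2]=[N+:3](\C)[N-:9]C(C)=O`, is a chain of three nitrogens. N9 at one end bears the acetyl group and a formal negative charge. N3 in the middle bears a methyl group and a formal positive charge. N2 at the other end bears a methyl group of its own and is joined to N3 by a double bond. The other partner, `[CH:1]#[C:5]c1cccnc1`, is a terminal alkyne: C1 bears a hydrogen, C5 bears a pyridine ring through the ring carbon meta to the pyridine nitrogen, and a triple bond joins C1 to C5.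

The labels pair the two ends of the chain with the two alkyne carbons. N2, with its methyl group, goes to C1, the carbon with the hydrogen. N9, with its acetyl group, goes to C5, the carbon with the pyridine ring. Two bonds form in the same step: N2-C1 forms and N9-C5 forms. N2-N3 drops to a single bond. C1-C5 drops to a double bond. N3-N9 is drawn single on both sides of the arrow. The product, `CC(=O)[N:9]1[C:5](c2cccnc2)=[CH:1][N:2](C)[N:3]1C`, holds a ring of five atoms, N9, N3, N2, C1 and C5, and no formal charge remains on N9 or N3 as drawn. At the transition state the reacting atoms form a ring of five atoms.

What remains is the height of the step.

No structure was relaxed in a solvent: each number there rests on single points at the gas-phase geometries and is set against the gas phase; energies are electronic, at B3LYP-D3(BJ)/def2-SVP, the barrier counted from the complex of the two partners; 0.5 kcal/mol or less counts as about the same. The calculation gives a barrier of 16.7 kcal/mol in the gas phase. In acetonitrile the conductor-like model raises the barrier by 0.5 kcal/mol and SMD raises it by 0.4 kcal/mol: both count as about the same as in the gas phase. In toluene the conductor-like model raises the barrier by 0.3 kcal/mol and SMD lowers it by 0.2 kcal/mol: both count as about the same as in the gas phase. Between the two solvents in the conductor-like model the barrier differs by 0.2 kcal/mol, which counts as about the same. The acetyl group stays on N9 and the pyridine ring stays on C5 across the step. The charges are IAO charges. The labelled atoms are the three chain nitrogens N9, N3 and N2 and the two alkyne carbons C1 and C5; at them N2-C1 forms, N9-C5 forms, N2-N3 drops to a single bond and C1-C5 drops to a double bond, while N3-N9 is drawn single on both sides. At the transition state the labelled atoms bear 0.25 e less charge, signs aside, than at the reactant end of the path. In every 100 steps computed alike whose labelled atoms bear over 0.10 e less charge, signs aside, at the transition state, acetonitrile in the conductor-like model lowers the barrier in 30, raises it in 35 and leaves it about the same in 35: this step belongs to the 35 with about the same barrier; in SMD acetonitrile leaves this step's barrier about the same.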